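How far along its path does the saddle point of this step lie, and does this step go with its class?

Let us begin at the reactant end of the path, before any bond has started to change. The reaction as drawn, with labels on the atoms that react, is `FC(F)(F)[C:2](=[CH2:8])/[CH:6]=[CH:3]/CCC/[CH:1]=[CH:4]/C(F)(F)F>>FC(F)(F)[C:2]1=[CH:6][C@H:3]2CCC[C@H:1]2[C@H:4](C(F)(F)F)[CH2:8]1`. As drawn, from left to right, this step is an intramolecular Diels-Alder reaction.

Now read the reactant atom by atom. It is a single open chain with no ring in it. Take the chain from its methylene end. C8 is a terminal carbon with two hydrogens, double-bonded to C2. C2 carries a trifluoromethyl group and a single bond to C6. C6, with one hydrogen, is double-bonded to C3. These four carbons, C8, C2, C6 and C3, make up the diene, and its trifluoromethyl group stands on the inner carbon C2. C3 carries one hydrogen and the start of a tether of three methylene groups. The tether ends at C1, which also has one hydrogen and is double-bonded to C4. C4 carries one hydrogen and the other trifluoromethyl group. C1 and C4 make up the dienophile, tied to the diene through the tether.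

Next, the bonds. Two bonds form. C8-C4 forms between the methylene end of the diene and the carbon of the dienophile that bears a trifluoromethyl group. C3-C1 forms between the two carbons that carry the ends of the tether. No bond breaks outright. C8-C2 drops to a single bond. C6-C3 drops to a single bond. C4-C1 drops to a single bond. C2-C6 rises to a double bond.

Now look at the product. It has two rings. A six-membered ring runs through C2, C6, C3, C1, C4 and C8. A five-membered ring holds C3, C1 and the three methylene carbons of the tether, and the two rings share the bond C3-C1. C2 keeps its trifluoromethyl group and now stands on the ring's one double bond, to C6. C4 keeps its trifluoromethyl group and lies between C1 and C8, with single bonds to both. C8 is now a ring methylene group between C4 and C2. C3, C1 and C4 are each drawn with a defined configuration, and each keeps one hydrogen.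

Energies are electronic, at B3LYP-D3(BJ)/def2-SVP in the gas phase, counted from the minimum at the reactant end of the path; how far a bond has come means the share made of its change in Wiberg bond order between the path's two ends. This step's barrier is 18.7 kcal/mol and its reaction energy -39.4 kcal/mol. The saddle point has C8-C4 at 2.22 Å (bond order 0.37) and C3-C1 at 2.32 Å (bond order 0.30). At the saddle point the two forming bonds have come 34% of their way on the mean; its class, 166 steps computed alike, has a median of 35%, with eight of ten from 33% to 38%: this step lies at the lower edge of that span, within a point of its end. These steps split at their median reaction energy, -36.3 kcal/mol: the more downhill half has its saddle points at a median of 34%, the other half at 37%: in this class the bonds have come less far at the saddle points of the more downhill steps; this step is of the more downhill half. The 87 classes computed alike, cut in three by their median reaction energies: in the most downhill third (-107.9 kcal/mol to -31.5 kcal/mol) the classes' saddle points lie at a median of 27%, in the middle third at 39%, in the third at the uphill end (-9.5 kcal/mol to +39.7 kcal/mol) at 51%; this step's class, at -36.3 kcal/mol, is of the first third; for related steps textbooks know this direction, the more downhill the earlier the saddle point, as the Hammond postulate. On a next step of this step's class allow for 3 points to either side of the class's median: eight of ten or more of its steps lie within that; less far the more downhill that next step is.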